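A: Read the groups off the drawing: `N#C[C:7]1(C#N)[CH2:9][N:6]1c1ccc(-c2cccnc2)cc1>>N#C[C-:7](C#N)[N+:6](c1ccc(-c2cccnc2)cc1)=[CH2:9]`. On the left, C7 bears two cyano groups, C9 bears two hydrogens, and N6 bears a phenyl ring that in turn carries a pyridine ring.

B: The left side holds a three-membered ring with one nitrogen and two carbons. Its atoms are C7, C9 and N6. What do the same atoms look like on the right?

A: C7 still holds both cyano groups and is drawn with a negative formal charge. N6 still holds the aryl group and is drawn with a positive formal charge. C9 still has its two hydrogens.

B: The two formal charges cancel, so the right side is neutral overall, as the left side is. The phenyl and pyridine rings are drawn alike on both sides, and the change sits in the ring atoms.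

A: Yes. C7-C9 breaks, and N6-C9 rises to a double bond.

B: What class of step is that, read from left to right?

A: The step drawn here, read from left to right, is a ring opening of an aziridine to an azomethine ylide.

B: Then let us walk along the path, with C7-C9 as the bond to watch. It joins the carbon with the cyano groups to the methylene carbon.

A: Here is the convention for the numbers. What follows is electronic energy at B3LYP-D3(BJ)/def2-SVP in the gas phase wherever nothing else is named, with each barrier counted from the minimum at the reactant end of the path. Likewise, the bond orders are of Wiberg's kind, in the IAO basis. Along the path the bonds change in one stage. Now take the distance between C7 and C9 and the order of that bond. 22% into the stretch of the path in which the bonds change, the electronic energy at B3LYP-D3(BJ)/def2-SVP in the gas phase stands at 14.7 kcal/mol above the minimum at the reactant end of the path; C7-C9 is 1.73 Å long (bond order 0.80).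

B: Stay with C7-C9, the bond drawn as breaking. Where does C7-C9 reach the middle of its change?

A: C7-C9 reaches half of its change at 58% of the stretch of the path in which the bonds change.

B: The saddle point is the next place to fix. Where does the transition state lie?

A: The transition state lies at 64% of that stretch. Judged by how far the bond changes have come, the transition state is central.

B: How high is the barrier to that saddle point?

A: This step has a barrier in electronic energy above the minimum at the reactant end of the path at B3LYP-D3(BJ)/def2-SVP in the gas phase that comes to 24.5 kcal/mol. Beside it stands a barrier in electronic energy above the minimum at the reactant end of the path at ωB97M-V/def2-TZVP//B3LYP-D3(BJ)/def2-SVP in the gas phase that comes to 32.6 kcal/mol.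

B: Now look at C7-C9 beyond the saddle point, on the way towards the right side of the drawing, where C7 carries the negative formal charge and N6 the positive one.

A: 76% into the stretch of the path in which the bonds change, the electronic energy at B3LYP-D3(BJ)/def2-SVP in the gas phase stands at 23.7 kcal/mol above the minimum at the reactant end of the path; C7-C9 is 2.08 Å long (bond order 0.41). At 76% of that stretch the path is not yet at its end: the energy there lies 24.8 kcal/mol above the minimum at the product end of the path. The calculation gives a -1.1 kcal/mol reaction energy in electronic energy between the minima at the two ends of the path at B3LYP-D3(BJ)/def2-SVP in the gas phase. B3LYP-D3(BJ)/def2-SVP puts this step's reaction energy too low: on the same geometries ωB97M-V/def2-TZVP gives +7.0 kcal/mol. In electronic energy the step is therefore uphill, not downhill.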